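`C[C:6]#[N+:1][CH2-:5].CCS[CH:8]=[CH2:4]`

Bonds to make here: C6-C8 forms, C5-C4 forms, and in the same step C8-C4 drops to a single bond. No bond breaks as drawn. The whole reaction is `C[C:6]#[N+:1][CH2-:5].CCS[CH:8]=[CH2:4]>>CCS[C@H:8]1[C:6](C)=[N:1][CH2:5][CH2:4]1`.

One partner is `[CH2-][N+]#CC`, labelled `C[C:6]#[N+:1][CH2-:5]`. Its chain of three atoms runs C6, N1, C5. N1 is triply bonded to C6 and carries the formal positive charge. C5 is a methylene end with the formal negative charge, joined to N1 by a single bond. C6 bears a methyl group. So both ends of the chain are carbon, one with a methyl group and the other with two hydrogens.

The other partner is `C=CSCC`, labelled `CCS[CH:8]=[CH2:4]`, a two-carbon alkene with one substituent. C8 is the substituted carbon: it holds one hydrogen and a sulfur atom, and that sulfur carries an ethyl group. C4 is the terminal methylene, with two hydrogens and no other group.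

The product is `CCS[C@@H]1CCN=C1C`, labelled `CCS[C@H:8]1[C:6](C)=[N:1][CH2:5][CH2:4]1`. It is a five-membered ring of four carbons and one nitrogen, with the sulfur outside the ring. No formal charges remain in it.

Going round the ring gives C8, C6, N1, C5, C4 and back to C8. C6 is now doubly bonded to N1 and still bears its methyl group, so the methyl group ends up on the carbon of the ring double bond. C8 keeps its hydrogen and the ethylthio group, stands next to C6, and is the one stereocentre drawn. C5 and C4 are the two neighbouring methylene groups of the ring, with C5 on the nitrogen and C4 on C8.

As drawn, this reaction is a 1,3-dipolar cycloaddition of a nitrile ylide to an alkene; a card of that class is counted over 36 such reactions that we have computed ourselves, each with a path that joins its two ends; all of them are computed here along the path that bonds the substituted carbon of the alkene to the nitrile carbon of the dipole, and pair a nitrile ylide with a 1,1-disubstituted alkene or a monosubstituted alkene. At ωB97M-V/def2-TZVP//B3LYP-D3(BJ)/def2-SVP in the gas phase, all energies are electronic; a barrier counts from the separated molecules. Eight of ten barriers of the card lie between 0.2 kcal/mol and 10.2 kcal/mol; the median is 4.7 kcal/mol. Tried on its own members, each left out in turn, the median of the others misses the calculated barrier by 3.7 kcal/mol on the mean; 22% of these estimates lie within two kcal/mol. The card's estimate for this reaction, made without it, comes to 4.9 kcal/mol. The barrier from the calculation itself is 4.2 kcal/mol. Against the card's middle eight tenths this barrier lies inside the span. The estimate is 0.7 kcal/mol too high; this miss is smaller than the card's mean error, 3.7 kcal/mol. At the saddle point, for C6-C8 eight of ten of the card's reactions have 2.39 Å to 2.56 Å, the card estimates 2.48 Å, and the calculation gives 2.45 Å; for C5-C4 eight of ten of the card's reactions have 2.36 Å to 2.51 Å, the card estimates 2.44 Å, and the calculation gives 2.51 Å. Judged by how far the bond changes have come, the transition state is early.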